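`[CH:7]#[N+:6][O-:9].C=CCN1C(=O)[CH:4]=[CH:5]C1=O`

What happens to the barrier of this cycloaddition when the hydrogen on C7 of the nitrile oxide becomes a vinyl group?

Let us begin with the drawings, before any energy. The hydrogen member joins `[CH:7]#[N+:6][O-:9]` to `C=CCN1C(=O)[CH:4]=[CH:5]C1=O`, and the vinyl member joins `C=C[C:7]#[N+:6][O-:9]` to the same partner. In both, C7 carries the group that varies, and beside it stands N6 and then O9, the oxygen end of the dipole. On the other side, C4 and C5 are the two carbons of the ring double bond, and each of them is bonded to a carbonyl carbon of the imide ring. The allyl group on the ring nitrogen stands away from the reacting atoms and is shared by both members. Two bonds form, C7-C4 and O9-C5, while C7-N6 drops to a double bond and C4-C5 drops to a single bond. At the transition state the reacting atoms form a ring of five atoms. The change sits directly on an atom that gains a bond: C7 is one end of the new C7-C4 bond.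

From these structures the forecaster reasoned that a hydrogen on C7 would let the linear dipole bend toward its partner at small cost. It argued that the vinyl group would conjugate with the carbon-nitrogen triple bond and lower the energy of the separated dipole. The forecaster expected that this stabilization would be partly lost as C7 bends, and that the distortion cost would go up. It expected the vinyl group to stand in the way of the approach at C4. The forecaster concluded that the hydrogen member would have the lower barrier, and it guessed a definite gap between the two.

Unless something else is named, an energy here is an electronic energy at ωB97M-V/def2-TZVP on geometries from B3LYP-D3(BJ)/def2-SVP in the gas phase, and a barrier is counted from the separated molecules. The blind forecast that the hydrogen member would have the lower barrier does not hold: the barrier in electronic energy above the separated molecules at ωB97M-V/def2-TZVP//B3LYP-D3(BJ)/def2-SVP in the gas phase for the vinyl member, 7.2 kcal/mol, is lower than that for the hydrogen member, 10.8 kcal/mol. On the size of the difference, the blind forecast of 3.0 kcal/mol for the gap by which the hydrogen member would lie below the other, both barriers taken in electronic energy above the separated molecules at ωB97M-V/def2-TZVP//B3LYP-D3(BJ)/def2-SVP in the gas phase, came out 6.6 kcal/mol too large. The barrier in electronic energy above the separated molecules at ωB97M-V/def2-TZVP//B3LYP-D3(BJ)/def2-SVP in the gas phase of the vinyl member lies 3.6 kcal/mol below that of the hydrogen member.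

So what do the two transition states look like, atom by atom? The bond orders are of Wiberg's kind, in the IAO basis and the charges are IAO charges, at B3LYP-D3(BJ)/def2-SVP. At C7, which carries the varied group, the charge on C7 at the transition state of the hydrogen member, -0.12 e, is more negative than that at the transition state of the vinyl member, 0.06 e. Then come the two new bonds, C7-C4 and O9-C5, and the ring carbons they reach. For these, the two members are about the same in the mean share of their change in bond order that the two forming bonds have made, the charge on O9, the charge on C4, the charge on C5 and the synchronicity, all at the transition state. On the place of the saddle point along the path, the transition state is early in both members.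

And the end of the step, the fused products? There, the reaction energy in electronic energy between the separate, relaxed molecules of the two sides at ωB97M-V/def2-TZVP//B3LYP-D3(BJ)/def2-SVP in the gas phase for the hydrogen member, -48.2 kcal/mol, is higher than that for the vinyl member, -50.9 kcal/mol. A second pair of barriers comes from the method that built the geometries, and there the barrier in electronic energy above the separated molecules at B3LYP-D3(BJ)/def2-SVP in the gas phase for the hydrogen member, 6.3 kcal/mol, is higher than that for the vinyl member, 1.3 kcal/mol.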